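Bonds to make and break, straight off the drawing: `CCO[C-:3]([CH:4]=[CH2:1])[N+:7]#[C:6]C>>CCO[C:3]1=[CH:4][CH2:1][C:6](C)=[N:7]1`. As drawn, from left to right, this step is a 1,5-electrocyclisation of a C-vinyl nitrile ylide. C6-C1 forms, the one new bond of the step, and the list of broken bonds is empty. Left side: `[CH2:1]=[CH:4][C-:3]([N+:7]#[C:6]C)OCC`, an open chain with formal charges, minus on C3 and plus on N7. C3 carries an ethoxy group, the vinyl unit and N7. The vinyl unit is C4, with one hydrogen, double-bonded to C1, a methylene end. N7 is triple-bonded to C6, and C6 carries a methyl group. Right side: `CCO[C:3]1=[CH:4][CH2:1][C:6](C)=[N:7]1`, a neutral five-membered ring of four carbons and one nitrogen. In it, C3-C4 rises to a double bond and C4-C1 drops to a single bond. The triple bond at N7 is now a double bond to C6. C1 is the ring's one saturated carbon, with two hydrogens. Each reaction energy is taken between the reactant and the product, each at its lowest located minimum; both levels are run on one set of geometries, from B3LYP-D3(BJ)/def2-SVP; electronic energies in the gas phase are used throughout. This step's reaction energy reads -50.9 kcal/mol at M06-2X/def2-TZVP and -53.9 kcal/mol at ωB97M-V/def2-TZVP; that is a shift of -3.0 kcal/mol. In this class, with 99 steps counted, the same change of level shifts the reaction energy by -3.9 kcal/mol in the median, by -4.2 kcal/mol to -3.2 kcal/mol in eight of ten; this step is among those counted and lies over that span. With a further step of this class in hand, take 3.9 kcal/mol off its reaction energy at M06-2X/def2-TZVP to estimate the one at ωB97M-V/def2-TZVP, allowing 0.7 kcal/mol, as far as that span reaches from the median; what the margin covers is the shift's spread among the counted steps, not the error of either level. Worked on this step, -50.9 kcal/mol less 3.9 kcal/mol makes -54.8 kcal/mol, against -53.9 kcal/mol at ωB97M-V/def2-TZVP; the difference, 0.9 kcal/mol, is outside the margin.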